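What does the barrier of the step `C[CH2:1][C:2][O:6]C>>C/[CH:1]=[CH:2]/[O:6]C` amount to, and how many numbers can stand under that name? As drawn, C2 bears the methoxy group through O6 and has C1 as its only other neighbour, while C1 bears a methyl group, a hydrogen and H1. The drawing shows H1 moving from C1 to C2: the H1-C2 bond forms, the H1-C1 bond breaks, and C1-C2 rises to a double bond. As drawn, from left to right, this step is a 1,2-shift of hydrogen in a singlet carbene.

How high does the saddle point stand above the reactant end? How far does that figure move with the kind of energy, and how far with the level of theory?

What follows is electronic energy at ωB97M-V/def2-TZVP on geometries from B3LYP-D3(BJ)/def2-SVP in the gas phase wherever nothing else is named, with each barrier counted from the minimum at the reactant end of the path. On that convention the step has a barrier of 21.2 kcal/mol in electronic energy above the minimum at the reactant end of the path at ωB97M-V/def2-TZVP//B3LYP-D3(BJ)/def2-SVP in the gas phase.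

Zero-point energy is the energy of vibration that every molecule retains in its lowest vibrational state. With that term included, the step has a barrier of 19.2 kcal/mol in electronic energy with zero-point energy above the minimum at the reactant end of the path at ωB97M-V/def2-TZVP//B3LYP-D3(BJ)/def2-SVP in the gas phase. In enthalpy the step has a barrier of 18.9 kcal/mol in enthalpy above the minimum at the reactant end of the path at ωB97M-V/def2-TZVP//B3LYP-D3(BJ)/def2-SVP in the gas phase. Free energy with harmonic vibrations comes next, and the step has a barrier of 19.9 kcal/mol in free energy (harmonic, 1 atm) above the minimum at the reactant end of the path at ωB97M-V/def2-TZVP//B3LYP-D3(BJ)/def2-SVP in the gas phase. Changing the standard state leaves the step with a barrier of 19.9 kcal/mol in free energy (harmonic, 1 M) above the minimum at the reactant end of the path at ωB97M-V/def2-TZVP//B3LYP-D3(BJ)/def2-SVP in the gas phase. A treatment of the low modes then gives the step a barrier of 19.6 kcal/mol in free energy (low modes after Grimme, 1 atm) above the minimum at the reactant end of the path at ωB97M-V/def2-TZVP//B3LYP-D3(BJ)/def2-SVP in the gas phase. Changing the standard state once more leaves a barrier of 19.6 kcal/mol in free energy (low modes after Grimme, 1 M) above the minimum at the reactant end of the path at ωB97M-V/def2-TZVP//B3LYP-D3(BJ)/def2-SVP in the gas phase.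

How do the same kinds of energy look at the level used for the geometries? Going from electronic energy to electronic energy with zero-point energy at B3LYP-D3(BJ)/def2-SVP in the gas phase lowers the barrier, counted from the minimum at the reactant end of the path, by 2.0 kcal/mol, and going from electronic energy to enthalpy at B3LYP-D3(BJ)/def2-SVP in the gas phase lowers the barrier, counted from the minimum at the reactant end of the path, by 2.3 kcal/mol. Going from electronic energy to free energy (harmonic, 1 atm) at B3LYP-D3(BJ)/def2-SVP in the gas phase lowers the barrier, counted from the minimum at the reactant end of the path, by 1.3 kcal/mol, and going from electronic energy to free energy (low modes after Grimme, 1 atm) at B3LYP-D3(BJ)/def2-SVP in the gas phase lowers the barrier, counted from the minimum at the reactant end of the path, by 1.6 kcal/mol. Going from electronic energy to free energy (harmonic, 1 M) at B3LYP-D3(BJ)/def2-SVP in the gas phase lowers the barrier, counted from the minimum at the reactant end of the path, by 1.3 kcal/mol, and going from electronic energy to free energy (low modes after Grimme, 1 M) at B3LYP-D3(BJ)/def2-SVP in the gas phase lowers the barrier, counted from the minimum at the reactant end of the path, by 1.6 kcal/mol.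

Next comes the level of theory: with the saddle point and the minima on both sides kept as optimised at B3LYP-D3(BJ)/def2-SVP, the barrier in electronic energy above the minimum at the reactant end of the path in the gas phase comes to 20.2 kcal/mol at B3LYP-D3(BJ)/def2-SVP, 22.6 kcal/mol at B3LYP/6-31G(d), 18.9 kcal/mol at PBE0-D3(BJ)/def2-TZVP, 21.4 kcal/mol at ωB97X-D/6-311+G(d,p) and 21.2 kcal/mol at ωB97M-V/def2-TZVP. Three of these levels can also be set against the level of the geometries. Set against B3LYP-D3(BJ)/def2-SVP, B3LYP/6-31G(d)//B3LYP-D3(BJ)/def2-SVP raises the barrier, counted from the minimum at the reactant end of the path, by 2.4 kcal/mol, both in electronic energy in the gas phase. Set against B3LYP-D3(BJ)/def2-SVP, PBE0-D3(BJ)/def2-TZVP//B3LYP-D3(BJ)/def2-SVP lowers the barrier, counted from the minimum at the reactant end of the path, by 1.3 kcal/mol, both in electronic energy in the gas phase. Set against B3LYP-D3(BJ)/def2-SVP, ωB97X-D/6-311+G(d,p)//B3LYP-D3(BJ)/def2-SVP raises the barrier, counted from the minimum at the reactant end of the path, by 1.2 kcal/mol, both in electronic energy in the gas phase.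

Where does the step lead? The step has a reaction energy of -47.3 kcal/mol in electronic energy between the minima at the two ends of the path at ωB97M-V/def2-TZVP//B3LYP-D3(BJ)/def2-SVP in the gas phase. It also shows a reaction energy of -51.1 kcal/mol in electronic energy between the minima at the two ends of the path at B3LYP-D3(BJ)/def2-SVP in the gas phase.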